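For the step `[CH:9]#[N+:3][NH-:6].C[C:8](C)=[CH:4]C#N>>C[C:8]1(C)[CH:9]=[N:3][NH:6][C@@H:4]1C#N`, which bonds change between the labelled atoms, and how far apart do two kinds of calculation put its barrier? As drawn, from left to right, this step is a 1,3-dipolar cycloaddition of a nitrile imine to an alkene.

The nitrile imine `[CH:9]#[N+:3][NH-:6]` is a chain of three heavy atoms, and hydrogen is its only substituent: C9 at one end carries a hydrogen, N6 at the other end carries a hydrogen, and N3 stands between them. C9 is triple-bonded to N3, which bears a formal positive charge. N3 is singly bonded to N6, which bears a formal negative charge. The alkene `C[C:8](C)=[CH:4]C#N` has two unlike ends, C8 and C4, joined by the double bond. C8 carries two methyl groups and no hydrogen. C4 carries one hydrogen and the cyano group.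

The carbon end of the chain meets the alkene carbon with the two methyl groups, and the nitrogen end of the chain meets the alkene carbon with the cyano group. Two bonds form in this step: C9-C8 and N6-C4. C9-N3 drops from a triple to a double bond, and C8-C4 drops to a single bond. The hydrogen on C9 stays on C9 and the hydrogen on N6 stays on N6, so no hydrogen moves. The cyano group and the two methyl groups take no part in the bonds that change. The formal charges on N3 and N6 are gone from the drawing of the product.

The product `C[C:8]1(C)[CH:9]=[N:3][NH:6][C@@H:4]1C#N` holds a new ring of five atoms. Its C8 is a quaternary carbon bearing the two methyl groups, and its C4 is drawn as a stereocentre bearing the hydrogen and the cyano group.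

Geometries from B3LYP-D3(BJ)/def2-SVP; on them electronic energies in the gas phase, barriers from the separated molecules. This step's barrier reads 9.8 kcal/mol at M06-2X/def2-TZVP and 8.9 kcal/mol at ωB97M-V/def2-TZVP, a move by -0.9 kcal/mol. Over 173 steps of the class, computed alike, that change has a median of -1.2 kcal/mol; its middle eight tenths run from -1.7 kcal/mol to -0.7 kcal/mol: this step lies inside that span. A next step of this class computed alike: its barrier at M06-2X/def2-TZVP plus the class's median, give or take 0.5 kcal/mol, is what to expect at ωB97M-V/def2-TZVP: it held in eight of ten or more of these steps. On this step itself 9.8 kcal/mol with the median added gives 8.6 kcal/mol, 0.3 kcal/mol from the 8.9 kcal/mol at ωB97M-V/def2-TZVP: within that allowance; with nothing added the two barriers lie 0.9 kcal/mol apart; this step is itself among the 173 steps counted.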